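Looking at `C/[CH:9]=[C:5](\F)C(=[OH+])[CH:2]=[CH2:1]>>C[C@@H:9]1[CH2:1][CH+:2]C(O)=[C:5]1F`, which bonds have to be made and broken, and between which atoms?

The step drawn here, read from left to right, is a Nazarov cyclisation.

Let us read it off the drawing. The one bond to be made is C1-C9, and it joins the two ends of a chain of five carbons. No bond breaks outright in this step. C1-C2 drops to a single bond, and C5-C9 drops to a single bond. The drawing shows two further changes at the unlabelled carbon in the middle of the chain, which I will call the central carbon. Its bond to oxygen is double on the left and single on the right, and its bond to C5 is single on the left and double on the right.

Now the reactant. It is a ketone protonated on oxygen, so the oxygen carries a hydrogen and, as drawn, the positive charge. The central carbon has an alkene arm on each side. In one arm, C2 bears one hydrogen and is double-bonded to C1, a methylene end. In the other arm, C5 bears the fluorine and is double-bonded to C9, which bears a methyl group and one hydrogen.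

The new C1-C9 bond closes a five-membered ring of C1, C2, the central carbon, C5 and C9. Every hydrogen stays on its atom. The oxygen is now a neutral hydroxyl group, the positive charge is drawn on C2, and C9 is a stereocentre, drawn with one defined configuration.

In this class one molecule passes through the saddle point; level, geometries and harmonic frequencies: B3LYP-D3(BJ)/def2-SVP, gas phase; both barriers count from the reactant at its lowest located minimum. Vibrations keep half a quantum each even at absolute zero: the zero-point energy; its change on the way to the saddle point goes into the barrier. In electronic energy 22.8 kcal/mol, with zero-point energy 22.3 kcal/mol: this reaction's correction comes to -0.5 kcal/mol. 133 reactions counted for the class: a median correction of -0.8 kcal/mol, four in five between -1.0 kcal/mol and -0.5 kcal/mol. A margin of 0.3 kcal/mol around the electronic barrier less 0.8 kcal/mol took in at least four in five of these reactions: keep it for a further reaction. Here: 22.0 kcal/mol with the median correction, 22.3 kcal/mol by the calculation: 0.3 kcal/mol apart, inside the margin.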